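Read from `O=c1o[cH:3][cH:2][cH:6][cH:1]1.C/[CH:5]=[CH:9]\Cl>>C[C@H:5]1[C@@H:3]2OC(=O)[C@@H:1]([CH:6]=[CH:2]2)[C@H:9]1Cl`, the bonds to be made are C1-C9 and C3-C5; no pair of bonded atoms comes apart. As drawn, from left to right, this step is a Diels-Alder reaction of a 2-pyrone with an alkene. The pyrone `O=c1[cH:1][cH:6][cH:2][cH:3]o1` is a six-membered lactone ring of five carbons and one oxygen, and drawn with localised bonds its two carbon-carbon double bonds are C2-C3 and C1-C6. The alkene `C/[CH:5]=[CH:9]\Cl` has one double bond, C9-C5, with a methyl group on C5 and a chlorine on C9, the two cis to each other as drawn. In the pyrone, C1 is the ring carbon bonded to the carbonyl carbon, and C3 is the ring carbon bonded to the ring oxygen. The new C1-C9 bond joins the carbon next to the carbonyl group to the chlorine-bearing carbon, and the new C3-C5 bond joins the carbon next to the ring oxygen to the methyl-bearing carbon. C2-C3, C1-C6 and C9-C5 each drop to a single bond, and C6-C2 rises to a double bond. The one molecule on the product side, `C[C@@H:5]1[C@H:9](Cl)[C@@H:1]2[CH:6]=[CH:2][C@H:3]1OC2=O`, is a bridged bicyclic lactone with C1 and C3 as its bridgeheads. Its drawing specifies the configuration at C1, C3, C5 and C9, each of them a stereocentre. Both reaction energies are differences between the separate, relaxed molecules of the two sides, product side less reactant side; the geometries, the harmonic frequencies and the energies all come from one level, B3LYP-D3(BJ)/def2-SVP in the gas phase; the class is one in which two molecules become one; each species counts as an ideal gas at 1 atm, 298.15 K. For this step the calculation gives a reaction energy of -24.0 kcal/mol in electronic energy and of -5.0 kcal/mol in free energy: its correction is +19.0 kcal/mol. Two molecules end as one, so free motion has turned into vibration: the entropy term alone comes to +15.5 kcal/mol; beside the entropy term stands +3.5 kcal/mol of zero-point energy and thermal enthalpy. Across all classes, over 22,021 computed steps in which two molecules become one (none larger than 28 non-hydrogen atoms), the median correction is +18.1 kcal/mol, four in five from +16.1 kcal/mol to +19.7 kcal/mol; for a step whose class is not counted, that gives: electronic reaction energy plus 18.1 kcal/mol, margin 2.0 kcal/mol. The margin is too narrow for some kinds of joining, though, whose correction is only about 15 kcal/mol. +18.8 kcal/mol is the median correction of 317 counted steps of this one class; four in five of them lie from +18.1 kcal/mol to +19.5 kcal/mol; this step lies inside that range. Knowing the class sharpens the estimate: add 18.8 kcal/mol to the electronic reaction energy of a further step to reach the one in free energy, margin 0.7 kcal/mol, as far as that range reaches from the median; neither margin says how accurate a reaction energy is at this level: each measures the spread of the correction. For this step the coarser estimate is -5.9 kcal/mol, the computed value -5.0 kcal/mol: 0.9 kcal/mol away, inside the coarser rule's margin of 2.0 kcal/mol. By the class's rule the estimate is -24.0 kcal/mol plus 18.8 kcal/mol, or -5.2 kcal/mol: a gap of 0.2 kcal/mol to the computed -5.0 kcal/mol, inside that rule's margin of 0.7 kcal/mol; on this step the class's rule is the closer of the two.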